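What has to happen to the bonds in `N[C:5](O)=[O:3].[H]/[N:8]=[C:7](\C)N>>C[C@:7]1(N)[O:3][C@:5](N)(O)[NH:8]1`, and what barrier does this step carry?

N8-C5 and C7-O3 are the two bonds that have to be made, while C5-O3 drops to a single bond and C7-N8 drops to a single bond. What changes in this step is this: a carbon-nitrogen bond forms, a carbon-oxygen bond forms, a carbon-nitrogen double bond becomes a single bond and a carbon-oxygen double bond becomes a single bond; the class of this step holds steps that start from two molecules, taken from a public data set and computed anew, that share one pattern of such changes with it. The sorting looks at the changing bonds and at which of them share an atom, at nothing beyond in the molecules; the members hold up to 9 non-hydrogen atoms.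

Take the two molecules in turn. Carbamic acid, `N[C:5](O)=[O:3]`, has a single carbon, C5, and that carbon carries an amino group, a hydroxyl group and the doubly bonded oxygen O3. Acetamidine, `[H]/[N:8]=[C:7](\C)N`, has its amidine carbon C7 carrying a methyl group, an amino group and the doubly bonded nitrogen N8, and N8 bears one hydrogen. Each molecule brings one reacting double bond, and each new bond joins the carbon of one double bond to the non-carbon end of the other. At the saddle point the reacting atoms C5, O3, C7 and N8 form a ring of four atoms.

New in the product, `C[C@@:7]1(N)[NH:8][C@@:5](N)(O)[O:3]1`, is a saturated ring in which O3 and N8 each link C5 and C7. C5 now bears its amino and hydroxyl groups beside the two ring bonds, C7 bears its methyl and amino groups beside its two ring bonds, and N8 bears its hydrogen between the two ring carbons.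

The two barriers told here count from the separated molecules; in this class two molecules meet at the saddle point; all at B3LYP-D3(BJ)/def2-SVP, geometries and harmonic frequencies too, as ideal gases at 298.15 K and 1 atm each. Three terms lead from the electronic barrier to the free energy of activation: zero-point energy, thermal enthalpy, and minus the temperature times the entropy, each as a change. A correction of +15.6 kcal/mol leads from this step's barrier of 42.2 kcal/mol in electronic energy to 57.8 kcal/mol in free energy. The entropy term alone comes to +15.2 kcal/mol: at the saddle point two molecules move as one unit, and free motion has turned into vibration. Among 46 steps of this class the correction runs from +12.8 kcal/mol to +15.1 kcal/mol in four cases of five, with +14.1 kcal/mol as its median; the step told here lies over that range. On a further step of the class add 14.1 kcal/mol to the electronic barrier and keep a margin of 1.3 kcal/mol: that held in at least four of five counted steps. Here: 42.2 kcal/mol plus 14.1 kcal/mol makes 56.3 kcal/mol, against 57.8 kcal/mol computed: 1.5 kcal/mol apart, outside the margin.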